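`C[C:3]([CH3:9])=[CH:8]/[C:6](C)=[N:5]/c1cccc(C#N)c1`

Let us begin with what is drawn. Two methyl groups sit on C3, and one of them is C9, which carries H9. C3 is double-bonded to C8, and C8 is joined to C6. C6 carries a further methyl group and is double-bonded to N5, and N5 bears an aryl ring with a cyano group on it.

We write the step on the board as `C[C:3]([CH3:9])=[CH:8]/[C:6](C)=[N:5]/c1cccc(C#N)c1>>C[C:3](=[CH2:9])/[CH:8]=[C:6](/C)[NH:5]c1cccc(C#N)c1`. H9-N5 forms and H9-C9 breaks. C9-C3 rises to a double bond and C8-C6 rises to a double bond, while C3-C8 drops to a single bond and C6-N5 drops to a single bond. The step drawn here, read from left to right, is a [1,5] sigmatropic shift of hydrogen from a methyl group, cis to the imine carbon and facing the lone pair of nitrogen, to the nitrogen of a 1-azadiene, giving a dienamine.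

What would we say from these structures alone? One would expect a concerted pericyclic motion. The forecaster reasoned that the hydrogen would leave carbon and arrive at nitrogen in the same motion. It reasoned that neither bond change would lead the other, and that the path would have a single stage. The forecaster argued that the barrier would come from stretching the carbon-hydrogen bond of a methyl group that it mistook for an unactivated one, though this methyl is allylic. The forecaster thought that the nitrogen end would help as a hydrogen acceptor. It reasoned that conjugation of the nitrogen lone pair with the diene and the aryl ring would stabilise the dienamine. The forecaster reasoned that the reaction should be close to thermoneutral, so the transition state should lie near the middle of the path.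

Now we walk along the path from the reactant end. What follows is electronic energy at B3LYP-D3(BJ)/def2-SVP in the gas phase, with each barrier counted from the minimum at the reactant end of the path, wherever nothing else is named. Bond orders are Wiberg bond orders in the IAO basis. We keep our eyes on H9 and its two partners, C9 and N5: 7% into the stretch of the path in which the bonds change, the electronic energy at B3LYP-D3(BJ)/def2-SVP in the gas phase stands at 10.3 kcal/mol above the minimum at the reactant end of the path; H9-N5 is 1.88 Å long (bond order 0.06), H9-C9 is 1.10 Å long (0.87).

Where does the transition state lie? The transition state lies at 43% of the stretch of the path in which the bonds change. On the position of the saddle point, the blind forecast that the transition state would be central holds: early or late is judged here by the bond orders: on average the two forming and breaking bonds have come 52% of their way at the transition state (early under 40%, late over 60%), which makes it central; the place on the way, in per cent of the stretch, is a second measure.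

How high does it stand? The calculation finds a barrier that comes to 29.3 kcal/mol in electronic energy above the minimum at the reactant end of the path at ωB97M-V/def2-TZVP//B3LYP-D3(BJ)/def2-SVP in the gas phase. Beside it stands a barrier that comes to 25.1 kcal/mol in electronic energy above the minimum at the reactant end of the path at B3LYP-D3(BJ)/def2-SVP in the gas phase. The blind forecast of 33.0 kcal/mol for the barrier in electronic energy above the minimum at the reactant end of the path at B3LYP-D3(BJ)/def2-SVP in the gas phase lies 7.9 kcal/mol over the calculated value.

And the two bonds at H9, do they change together or one after the other? At the transition state, H9-C9 and H9-N5 are about equally far along. H9-N5 reaches half of its change at 42% of the stretch of the path in which the bonds change, and H9-C9 reaches half of its change at 41% of that stretch. The blind forecast that the two bonds would change together along the path is left without a verdict here.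

The shape of the path comes next: the forecast that the path would run in one stage holds: along the path the bonds change in one stage.

Then we look again at H9, C9 and N5: 98% into the stretch of the path in which the bonds change, the electronic energy at B3LYP-D3(BJ)/def2-SVP in the gas phase stands at 10.6 kcal/mol above the minimum at the reactant end of the path; H9-N5 is 1.03 Å long (bond order 0.82), H9-C9 is 1.92 Å long (0.06). The point at 98% of that stretch is not the path's end: its energy stands 6.5 kcal/mol above the minimum at the product end of the path. The calculation gives a reaction energy of 4.1 kcal/mol in electronic energy between the minima at the two ends of the path at B3LYP-D3(BJ)/def2-SVP in the gas phase. At this level, the reaction lies further uphill than the forecaster's guess of close to thermoneutral.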